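The question: what barriers do the two orientations of this nitrile ylide across a terminal alkyne have, and what sets their transition states apart?

In the ylide `c1ccc([C:9]#[N+:5][CH2-:6])cc1`, the phenyl group sits on C9, C9 is bonded to N5, and N5 is bonded to the methylene end C6. As drawn, N5 carries the formal positive charge and C6 the formal negative charge. In the alkyne `FC(F)C[C:7]#[CH:4]`, the difluoroethyl group sits on C7, the substituted carbon, while C4 is the unsubstituted carbon and bears a hydrogen.

The two ends of the ylide, C9 and C6, must each bond to one alkyne carbon, and they can pair up in two ways. Two bonds form on each path, and each product is a five-membered ring. The substituted carbon at unsubstituted carbon path is `c1ccc([C:9]#[N+:5][CH2-:6])cc1.FC(F)C[C:7]#[CH:4]>>FC(F)C[C:7]1=[CH:4][C:9](c2ccccc2)=[N:5][CH2:6]1`, where C9-C4 forms and C6-C7 forms. The substituted carbon at substituted carbon path is `c1ccc([C:9]#[N+:5][CH2-:6])cc1.FC(F)C[C:7]#[CH:4]>>FC(F)C[C:7]1=[CH:4][CH2:6][N:5]=[C:9]1c1ccccc1`, where C9-C7 forms and C6-C4 forms. In `FC(F)C[C:7]1=[CH:4][C:9](c2ccccc2)=[N:5][CH2:6]1` the phenyl-bearing C9 is bonded to C4, and in `FC(F)C[C:7]1=[CH:4][CH2:6][N:5]=[C:9]1c1ccccc1` it is bonded to C7, the carbon that holds the difluoroethyl group.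

From the structures alone, the forecaster reasoned that the ylide would be nucleophilic mainly at C6, which is probably mistaken, as the nitrile carbon, C9, is usually the more nucleophilic end of such an ylide. It reasoned, from the same premise, that C9 would be the less nucleophilic end. The forecaster thought that the difluoroethyl group would withdraw weakly and leave the larger orbital lobe of the alkyne on C4. Pairing C6 with C4 and C9 with C7 should then be the electronically matched choice. That pairing would bring the phenyl group next to the substituted carbon, but the forecaster judged that this penalty would be small. It reasoned that forcing C6 onto the internal carbon C7 would cost more. The forecaster expected that the substituted carbon at substituted carbon path would have the lower barrier.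

Barriers are counted from the separated molecules; unless something else is named they are given in electronic energy, in the gas phase, at ωB97M-V/def2-TZVP//B3LYP-D3(BJ)/def2-SVP. The blind forecast that the substituted carbon at substituted carbon path would have the lower barrier does not hold: the barrier in electronic energy above the separated molecules at ωB97M-V/def2-TZVP//B3LYP-D3(BJ)/def2-SVP in the gas phase on the substituted carbon at substituted carbon path, 7.4 kcal/mol, and that on the substituted carbon at unsubstituted carbon path, 8.0 kcal/mol, are about the same.

Take the substituted carbon at unsubstituted carbon path to its saddle point. In the optimised structure, C9-C4 at the transition state of the substituted carbon at unsubstituted carbon path, 2.44 Å, is shorter than C6-C7, 2.54 Å. Bond orders are Wiberg bond orders in the IAO basis, at B3LYP-D3(BJ)/def2-SVP. C9-C4 has made 18% of its change in bond order at the transition state of the substituted carbon at unsubstituted carbon path, and C6-C7 has made 19% of its change in bond order. C6-C7 and C9-C4 are about equally far along at the transition state of the substituted carbon at unsubstituted carbon path.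

Now take the substituted carbon at substituted carbon path to its own saddle point. In that structure, C9-C7 at the transition state of the substituted carbon at substituted carbon path, 2.47 Å, and C6-C4, 2.46 Å, are about the same. C9-C7 has made 18% of its change in bond order at the transition state of the substituted carbon at substituted carbon path, and C6-C4 has made 21% of its change in bond order. C6-C4 and C9-C7 are about equally far along at the transition state of the substituted carbon at substituted carbon path.

Next, the two barriers are set side by side: the barrier in electronic energy above the separated molecules at ωB97M-V/def2-TZVP//B3LYP-D3(BJ)/def2-SVP in the gas phase of the substituted carbon at unsubstituted carbon path and that of the substituted carbon at substituted carbon path lie 0.6 kcal/mol apart, which counts as about the same. The substituted carbon at substituted carbon path and the substituted carbon at unsubstituted carbon path lie too close to name a winner.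

On where the saddle points stand along the way from the molecules to the rings, the transition state is early in both paths. For the two products, the reaction energy in electronic energy between the separate, relaxed molecules of the two sides at ωB97M-V/def2-TZVP//B3LYP-D3(BJ)/def2-SVP in the gas phase on the substituted carbon at unsubstituted carbon path, -97.2 kcal/mol, is lower than that on the substituted carbon at substituted carbon path, -95.4 kcal/mol. The last comparison of barriers remains: the barrier in electronic energy above the separated molecules at B3LYP-D3(BJ)/def2-SVP in the gas phase on the substituted carbon at substituted carbon path, 4.7 kcal/mol, and that on the substituted carbon at unsubstituted carbon path, 5.2 kcal/mol, are about the same.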